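`[H]/[O+]=[C-:7]/[CH:6]=C\N`

Start with the bonds. C7-H6 forms. C6-H6 breaks. That is the whole of the making and breaking: one hydrogen changes its carbon.

I look at the reactant, `[H]/[O+]=[C-:7]/[CH:6]=C\N`. C7 carries the formal negative charge and is double-bonded to a positively charged oxygen that holds a hydrogen of its own. C6 is the neighbour of C7. C6 carries H6 and a double bond to the carbon that bears the amino group. Now the product, `NC=[C:6]=[CH:7]O`. The former H6 sits on C7, the oxygen is a plain hydroxyl group, and the formal charges are gone. C7-C6 rises to a double bond. C6 now has two double bonds, one to each side, and no hydrogen.

H6 travels between two carbons that are themselves bonded. At the saddle point the reacting atoms H6, C6 and C7 form a ring of three atoms.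

What is open? How high is the barrier for this shift? How far does the number differ when other levels are applied to the same stationary points? I need a convention before any energy: unless something else is named, an energy here is an electronic energy at B3LYP-D3(BJ)/def2-SVP in the gas phase, and a barrier is counted from the minimum at the reactant end of the path. The saddle point and the minima on both sides were optimised at B3LYP-D3(BJ)/def2-SVP; every other level is a single point on those structures.

I take the geometry's own level to begin with. The calculation finds a barrier of 48.7 kcal/mol in electronic energy above the minimum at the reactant end of the path at B3LYP-D3(BJ)/def2-SVP in the gas phase. For the reaction as a whole it yields a -9.9 kcal/mol reaction energy in electronic energy between the minima at the two ends of the path at B3LYP-D3(BJ)/def2-SVP in the gas phase.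

Next level. Here I get a barrier of 47.2 kcal/mol in electronic energy above the minimum at the reactant end of the path at M06-2X/def2-TZVP//B3LYP-D3(BJ)/def2-SVP in the gas phase. As for the shift, set against B3LYP-D3(BJ)/def2-SVP, M06-2X/def2-TZVP//B3LYP-D3(BJ)/def2-SVP lowers the barrier, counted from the minimum at the reactant end of the path, by 1.5 kcal/mol, both in electronic energy in the gas phase. The two ends of the path are separated by a -11.7 kcal/mol reaction energy in electronic energy between the minima at the two ends of the path at M06-2X/def2-TZVP//B3LYP-D3(BJ)/def2-SVP in the gas phase.

Third level. The computed result is a barrier of 48.6 kcal/mol in electronic energy above the minimum at the reactant end of the path at ωB97M-V/def2-TZVP//B3LYP-D3(BJ)/def2-SVP in the gas phase. With it comes a -8.9 kcal/mol reaction energy in electronic energy between the minima at the two ends of the path at ωB97M-V/def2-TZVP//B3LYP-D3(BJ)/def2-SVP in the gas phase. For the shift of this barrier, set against B3LYP-D3(BJ)/def2-SVP, ωB97M-V/def2-TZVP//B3LYP-D3(BJ)/def2-SVP moves the barrier, counted from the minimum at the reactant end of the path, by 0.1 kcal/mol, which counts as about the same, both in electronic energy in the gas phase.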